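`CC(C)[C:9]([C:4]1=[C:2]([CH3:8])CCC1)=[O:1]>>CC(C)/[C:9](=[C:4]1\CCC[C:2]1=[CH2:8])[OH:1]`

`N#C[C:9]([C:4]1=[C:2]([CH3:8])CCC1)=[O:1]>>N#C/[C:9](=[C:4]1\CCC[C:2]1=[CH2:8])[OH:1]`

The pair shown is made of two reactions of a single class: each time, from left to right as drawn, a [1,5] sigmatropic shift of hydrogen from a methyl group, cis to the carbonyl group, to the oxygen of an enone or enal, giving a dienol.

One group is changed between the two structures: C9 carries an isopropyl group in the isopropyl member and a cyano group in the cyano member. On the left-hand side of each reaction stands a five-membered carbon ring with a double bond between C2 and C4. C2 bears the methyl group C8, which holds H8, and C4 bears the carbonyl carbon C9, double-bonded to O1. On the right-hand side stands a dienol: the same ring has a methylene end, C8, on C2, and C9 now bears a hydroxyl group made up of O1 and the former H8. For both members the right-hand side has a new bond, H8-O1, and has lost H8-C8. C8-C2 and C4-C9 each rise to a double bond; C2-C4 and C9-O1 each drop to a single bond. On both sides the changed group sits on C9, an atom at the end of C4-C9 and of C9-O1. C4 and O1 are the neighbours of that atom. C2, C8 and H8 stand further off from the group.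

One definition serves both members: right-hand side less left-hand side, taken between the reactant and the product, each at its lowest located minimum; what is compared throughout is the electronic reaction energy in the gas phase; two reaction energies within 1.0 kcal/mol of each other are too close to call; otherwise the more negative one is named as the lower; structures are not part of the comparison: reactants and products are those optimised at B3LYP-D3(BJ)/def2-SVP for both levels.

For the reaction energy at B3LYP-D3(BJ)/def2-SVP the calculation returns 13.4 kcal/mol for the isopropyl member and 9.9 kcal/mol for the cyano member; the cyano member's reaction energy is the lower of the two, by 3.5 kcal/mol.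

The isopropyl member has a reaction energy of 13.2 kcal/mol at ωB97M-V/def2-TZVP, the cyano member one of 9.3 kcal/mol: a difference of 3.9 kcal/mol, and the cyano member lies lower.

The cyano member's reaction energy less the isopropyl member's equals the energy of an exchange on paper, in which the cyano member's reaction runs forwards and the isopropyl member's backwards.

The step from B3LYP-D3(BJ)/def2-SVP to ωB97M-V/def2-TZVP changes the reaction energy of the isopropyl member by -0.2 kcal/mol and that of the cyano member by -0.6 kcal/mol; the difference between the two changes by 0.4 kcal/mol, from -3.5 kcal/mol to -3.9 kcal/mol.

Within the class (148 counted pairs from 120 reactions), this change of level shifts a reaction energy by 0.8 kcal/mol and the difference within a pair by 0.6 kcal/mol, median sizes; in eight pairs out of ten the difference changes by at most 1.2 kcal/mol; of 89 pairs with a lower member at B3LYP-D3(BJ)/def2-SVP, that member is still the lower at ωB97M-V/def2-TZVP in 65, the other one in 1, and the call is too close in 23; this pair is one of the pairs counted for the class.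

For one more pair from the class, take the difference at ωB97M-V/def2-TZVP to be its value at B3LYP-D3(BJ)/def2-SVP: within 1.2 kcal/mol of that value eight times out of ten; of the 89 ranked pairs the ranking survives in 65; a difference changes by 0.6 kcal/mol in the median, a reaction energy on its own shifts by 0.8 kcal/mol: more, though not twice as much; the counts compare one setting with the other and give no verdict on either level.

Held against that rule, this pair's difference changes by 0.4 kcal/mol, within the rule's 1.2 kcal/mol; the cyano member stays the lower member, at B3LYP-D3(BJ)/def2-SVP and at ωB97M-V/def2-TZVP.

How often such an estimate holds was counted on some computed cases of the class; for further cases it may hold less often.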